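The question is which bonds change in the step `N[O:1][C@@H:7](N)[CH2:2][CH3:3]>>N[O:1][CH2:2][C@@H:7](N)[CH3:3]`, in what sequence they change, where the transition state lies and what barrier the step has.

In the reactant `N[O:1][C@@H:7](N)[CH2:2][CH3:3]`, C7 carries one hydrogen, an amino group, the oxygen O1 and the methylene carbon C2. O1 in turn carries a second amino group, so the whole aminooxy group sits on C7. Next door, C2 carries two hydrogens and the methyl carbon C3. In the product `N[O:1][CH2:2][C@@H:7](N)[CH3:3]`, the aminooxy group sits on C2 and the methyl carbon C3 sits on C7, while the amino group stays on C7. Comparing the two drawings gives the list of changes. C2-C3 and C7-O1 break; C7-C3 and C2-O1 form. The C2-C7 bond stands in both structures, so the two groups trade places across it. At the transition state the reacting atoms O1, C2, C3 and C7 form a ring of four atoms.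

From these structures the forecaster reasoned that the lone pair of the amino group on C7 would push electron density into C7 as C7-O1 stretches. The forecaster argued that C7-O1 would therefore be easier to loosen than C2-C3, which would have no such help. The forecaster expected C7-O1 to change before C2-O1, with O1 swinging toward C2 as a bridge. The move of C3 from C2 to C7 would come only after that. This sequence was thought to give two stages through one saddle point. The saddle point would then stand near the middle of the path, with one exchange done and the other pending. The forecaster reasoned that a saturated carbon-carbon bond would have to break with no help, and that the amino group would ease the oxygen part alone.

The energies and bond orders along the path need a convention. What follows is electronic energy at B3LYP-D3(BJ)/def2-SVP in the gas phase wherever nothing else is named, with each barrier counted from the minimum at the reactant end of the path. Bond orders are Wiberg bond orders in the IAO basis. Four distances carry the story from the reactant end onward: C7-O1 and C2-C3 among the bonds that break, C7-C3 and C2-O1 among the bonds that form. With these four in view, at 1% of the stretch of the path in which the bonds change the electronic energy at B3LYP-D3(BJ)/def2-SVP in the gas phase is 14.8 kcal/mol above the minimum at the reactant end of the path, with C7-C3 at 2.61 Å (bond order 0.01), C2-O1 at 2.43 Å (0.01), C2-C3 at 1.53 Å (1.02), C7-O1 at 1.74 Å (0.70).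

Do the four bonds change together or one after the other? Along the path C7-O1 changes before C2-C3, and along the path C7-O1 changes before C7-C3. C7-O1 reaches half of its change at 26% of the stretch of the path in which the bonds change, and C2-C3 reaches half of its change at 62% of that stretch. The sequence at oxygen: the blind forecast that C7-O1 would change before C2-O1 along the path holds: along the path C7-O1 changes before C2-O1. As for the shape of the path, the forecast that the path would run in two stages does not hold: the path has a single stage.

Where does the transition state lie? The transition state lies at 65% of the stretch of the path in which the bonds change. How far has each breaking bond come there? At the transition state, C2-C3 is less advanced than C7-O1, and at the transition state, C7-C3 is less advanced than C2-C3. The blind forecast that the transition state would be central holds: judged by how far the bond changes have come, the transition state is central.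

How high is that saddle point? The calculation gives it a barrier in electronic energy above the minimum at the reactant end of the path at B3LYP-D3(BJ)/def2-SVP in the gas phase that comes to 90.4 kcal/mol. Next to this figure stands a barrier in electronic energy above the minimum at the reactant end of the path at ωB97M-V/def2-TZVP//B3LYP-D3(BJ)/def2-SVP in the gas phase that comes to 95.4 kcal/mol. The blind forecast of 45.0 kcal/mol for the barrier in electronic energy above the minimum at the reactant end of the path at B3LYP-D3(BJ)/def2-SVP in the gas phase lies 45.4 kcal/mol under the calculated value.

The last place to look lies across the saddle point, and the same four distances are again the things to read. At 98% of the stretch of the path in which the bonds change the electronic energy at B3LYP-D3(BJ)/def2-SVP in the gas phase is 40.1 kcal/mol above the minimum at the reactant end of the path, with C7-C3 at 1.89 Å (bond order 0.85), C2-O1 at 1.50 Å (0.90), C2-C3 at 2.44 Å (0.03), C7-O1 at 2.52 Å (0.03). The point at 98% of that stretch is not the path's end: its energy stands 32.3 kcal/mol above the minimum at the product end of the path. The step has a reaction energy in electronic energy between the minima at the two ends of the path at B3LYP-D3(BJ)/def2-SVP in the gas phase that comes to 7.8 kcal/mol.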